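`Brc1cc[c:3]2c(c1)[c:2]([C:9](=[O:4])[O-:10])[n:1][o:5]2`

I start from the drawing. The anion has a five-membered ring fused to a benzene ring, and a bromine atom sits on the benzene ring. A carboxylate group sits on C2. C9 is its carbon, and it carries O4 and O10. C2 is bonded to N1, N1 is bonded to O5, and O5 is bonded to C3 of the benzene ring. The whole step reads `Brc1cc[c:3]2c(c1)[c:2]([C:9](=[O:4])[O-:10])[n:1][o:5]2>>[O:4]=[C:9]=[O:10].Brc1cc[c:3]([O-:5])c([C:2]#[N:1])c1`. As drawn, from left to right, this step is a Kemp decarboxylation, in which a 1,2-benzisoxazole-3-carboxylate loses carbon dioxide as the N-O bond breaks, drawn as one step.

Now I count. Two bonds break: C9-C2 and N1-O5. No bond forms as drawn. O10-C9 rises to a double bond, and carbon dioxide leaves. C2-N1 ends as the triple bond of the cyano group. O5 ends as the negatively charged oxygen on C3. So I have three questions. Do the two breaking bonds move in concert, or does one run ahead? Which atom takes up the electrons? How high is the climb?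

I take the geometry next. The anion begins with a C9-C2 distance of 1.53 Å at the reactant end of the path and an N1-O5 distance of 1.40 Å. The saddle point has C9-C2 at 1.80 Å and N1-O5 at 2.11 Å at the transition state, and it has a single imaginary frequency of 408i cm-1.

How far has each bond come? Charges are IAO charges and bond orders are Wiberg bond orders in the IAO basis, at B3LYP-D3(BJ)/ma-def2-SVP (with p functions on hydrogen). C9-C2 has covered 45% of the way to its product bond order at the transition state, and N1-O5 has covered 66% of the way to its product bond order. The bond order of C9-C2 at the transition state, 0.50, is larger than that of N1-O5, 0.36. Which one moves ahead along the path? Along the path N1-O5 changes before C9-C2. Is there an intermediate between the two events? Along the path the bonds change in one stage. Where does the saddle point lie? This is a central transition state, and on average the two breaking bonds stand at 56% of their change in bond order at the transition state.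

What about the cyano group in the making? The same structure has a C2-N1 bond order of 2.14.

Now the electrons. I look at O5, the atom that ends up negative. The calculation places a charge of -0.20 e on O5 at the reactant end of the path beside a charge of -0.51 e on O5 at the transition state.

That leaves the energy. Energies are given in electronic energy at ωB97M-V/def2-TZVP//B3LYP-D3(BJ)/ma-def2-SVP (with p functions on hydrogen) in a conductor-like polarizable continuum model of acetonitrile and a barrier is counted from the reactant at its lowest located minimum, unless something else is named; the geometries were optimised in that medium too. The climb comes out as a barrier of 28.0 kcal/mol in electronic energy above the reactant at its lowest located minimum at ωB97M-V/def2-TZVP//B3LYP-D3(BJ)/ma-def2-SVP (with p functions on hydrogen) in a conductor-like polarizable continuum model of acetonitrile. The step ends with a -23.5 kcal/mol reaction energy in electronic energy between the separate, relaxed molecules of the two sides at ωB97M-V/def2-TZVP//B3LYP-D3(BJ)/ma-def2-SVP (with p functions on hydrogen) in a conductor-like polarizable continuum model of acetonitrile.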